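Student: How do I judge the height of the barrier for this hydrogen shift, and where its transition state lies between the two sides?

The problem as it is set: take the step `C=[C:2]=[CH:5][CH:1]=O>>C=[CH:2][CH:5]=[C:1]=O`. Give the barrier above the reactant, and say what kind of transition state this is in terms of how far the changing bonds have come.

Bond orders (Wiberg, IAO basis) and IAO charges are ours, at B3LYP-D3(BJ)/def2-SVP on the geometries of the RGD1 data set. The saddle point and the energies are that set's own: electronic energies at B3LYP-D3/TZVP in the gas phase, each side as the set optimised it. The set assigned the saddle point to this reaction with a trained classifier, and it reports no path followed from it at a DFT level. In the set the step runs the other way round, from the side told here as the product; the barrier at the set's level is counted from the set's own energies of the saddle point and of the side told here as the reactant.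

Begin with the drawn structures. In the reactant, H1 sits on C1, the carbon of the aldehyde group. C1 is bonded to C5, and C5 is bonded to C2, the middle carbon of the allene unit. In the product, the former H1 sits on C2, and C1 belongs to a ketene group. Between the two pictures C1-H1 breaks and C2-H1 forms. C5-C2 drops to a single bond and C5-C1 rises to a double bond. The reacting atoms C1, C5, C2 and H1 form a ring of four atoms at the transition state.

Now to what one would expect without a computer. The forecaster reasoned that so small a ring forces the hydrogen to bridge two carbons with poor overlap, so that the barrier should be large. It thought that the bond from the aldehyde carbon to hydrogen is weaker than an ordinary one in an alkane, and that this should take something off the cost. The forecaster expected the product to lie below the reactant, which should trim the barrier further. For the geometry, the forecaster pictured both bonds to hydrogen as stretched, with the breaking bond expected to be the shorter of the two.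

Then the energies. The calculation gives a barrier of 57.2 kcal/mol above the reactant. Concerning this height, the blind forecast of 59.0 kcal/mol for the barrier was 1.8 kcal/mol too high, which counts as a hit. Across the whole step there is a reaction energy of -10.7 kcal/mol. The way back has a reverse barrier of 67.9 kcal/mol above the product.

Next, where does the hydrogen sit? The optimised saddle point has 1.42 Å for C1-H1 and 1.47 Å for C2-H1 at the transition state. For the breaking bond, the forecast of 1.42 Å for C1-H1 was exactly right, which counts as a hit. The forecast of 1.48 Å for C2-H1 was 0.01 Å too long, which counts as a hit.

Finally, how far have the bonds come? In terms of bond order, C1-H1 has made 52% of its change in bond order, and C2-H1 has made 42% of its change in bond order. As for the kind of saddle point, this is a central transition state.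

The answer: a barrier of 57.2 kcal/mol above the reactant at B3LYP-D3/TZVP; a central transition state.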